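Four bonds change in `[BH3-:6][NH3+:3].COC(=O)c1ccc([N:5]=[CH2:4])cc1>>[BH2:6][NH2:3].COC(=O)c1ccc([NH:5][CH3:4])cc1`: H3-N5 and H6-C4 form, and H3-N3 and B6-H6 break. The step drawn here, read from left to right, is a transfer of two hydrogens from an amine borane to an imine. In the amine borane on the left, B6 and N3 are joined to each other; B6 carries a formal negative charge and three hydrogens, H6 among them, and N3 carries a formal positive charge and three hydrogens, H3 among them. In the imine, C4 is a methylene end joined by a double bond to N5, and N5 stands on a benzene ring that bears a methyl ester group in the para position. The two hydrogens that travel start on neighbouring atoms, B6 and N3, and arrive on neighbouring atoms, C4 and N5. H6 goes to carbon and H3 goes to nitrogen, so C4-N5 drops to a single bond. On the right of the arrow, B6 and N3 are formally neutral and hold two hydrogens each, C4 is part of a methyl group, and N5 bears the former H3, C4 and the ring. The ester group and the ring hold none of the four bonds named above.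

Two conventions apply from here on. Barriers are counted from the complex of the two partners; unless something else is named they are given in electronic energy, in the gas phase, at B3LYP-D3(BJ)/def2-SVP. Bond orders are Wiberg bond orders in the IAO basis and charges are IAO charges.

The atoms to follow along the path are H3, which starts on N3, and H6, which starts on B6, with their distances to N3, N5, B6 and C4. At 27% of the stretch of the path in which the bonds change the electronic energy at B3LYP-D3(BJ)/def2-SVP in the gas phase is 11.1 kcal/mol above the complex of the two partners, with H3-N5 at 1.63 Å (bond order 0.17), H6-C4 at 1.70 Å (0.18), H3-N3 at 1.07 Å (0.73), B6-H6 at 1.26 Å (0.76). Where does the transition state lie on this stretch? The transition state comes at 42% of the stretch of the path in which the bonds change. How high is that point? The climb comes out as a barrier in electronic energy above the complex of the two partners at B3LYP-D3(BJ)/def2-SVP in the gas phase that comes to 12.8 kcal/mol. Beside it stands a barrier in electronic energy above the complex of the two partners at ωB97M-V/def2-TZVP//B3LYP-D3(BJ)/def2-SVP in the gas phase that comes to 18.5 kcal/mol. How far have the four changing bonds moved at the transition state? The four forming and breaking bonds have made 33% of their change in bond order at the transition state, on average: by that measure (under 40% early, over 60% late) it is early; where it lies on the way, in per cent of the stretch, is another measure. The path runs in one stage.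

The next atoms to look at are N5 and C4, the two that take up H3 and H6. At 50% of the stretch of the path in which the bonds change the electronic energy at B3LYP-D3(BJ)/def2-SVP in the gas phase is 10.7 kcal/mol above the complex of the two partners, with H3-N5 at 1.35 Å (bond order 0.43), H6-C4 at 1.31 Å (0.56), H3-N3 at 1.26 Å (0.48), B6-H6 at 1.47 Å (0.38). At 50% of that stretch the path is not yet at its end: the energy there lies 42.1 kcal/mol above the minimum at the product end of the path. The calculation gives a reaction energy in electronic energy between the minima at the two ends of the path at B3LYP-D3(BJ)/def2-SVP in the gas phase that comes to -31.4 kcal/mol.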